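`CCOC(=O)[C@@:5]1([O:7][C:3](SC)=[S:8])CC[CH2:9]1`

Let us begin with what we can read off the board. C5 is a carbon of a four-membered ring. It carries the ethyl ester group and the oxygen O7, and O7 leads on to C3, a carbon that bears the thione sulfur S8 and a methylthio group. Next to C5 in the ring stands C9, a methylene carbon, and one of its hydrogens is H9.

Here is the step as drawn: `CCOC(=O)[C@@:5]1([O:7][C:3](SC)=[S:8])CC[CH2:9]1>>CCOC(=O)[C:5]1=[CH:9]CC1.CS[C:3](=[O:7])[SH:8]`.

The step drawn here, read from left to right, is a Chugaev elimination.

Let us walk around the drawing. The H9-S8 bond forms, the H9-C9 bond breaks and the C5-O7 bond breaks. C9-C5 rises to a double bond, O7-C3 rises to a double bond, and C3-S8 drops to a single bond. At the transition state the reacting atoms form a ring of six atoms.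

What might we estimate from the structures alone? The forecaster reasoned that C5-O7 would be weak on this quaternary carbon. It reasoned that an alkene conjugated with the ester carbonyl would stabilise both the transition state and the product. The forecaster thought that a double bond in the four-membered ring would work against the step. The forecaster expected the ester-bearing carbon to lower the barrier a bit and the ring to raise it a bit. For the overall energy, the forecaster reasoned that the lost carbon-oxygen bond and the ring double bond would outweigh the new bonds. It concluded that the reaction should be uphill in electronic energy.

Now we want a number, and we agree first on how we count. Energies are given in electronic energy at ωB97M-V/def2-TZVP//B3LYP-D3(BJ)/def2-SVP in the gas phase and a barrier is counted from the reactant at its lowest located minimum, unless something else is named.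

The calculation finds a barrier that comes to 46.7 kcal/mol above the reactant at its lowest located minimum, in electronic energy at ωB97M-V/def2-TZVP//B3LYP-D3(BJ)/def2-SVP in the gas phase.

The blind forecast of 34.0 kcal/mol for the barrier in electronic energy above the reactant at its lowest located minimum at ωB97M-V/def2-TZVP//B3LYP-D3(BJ)/def2-SVP in the gas phase lies 12.7 kcal/mol under the calculated value.

From where do we start the count? The left side is one molecule, and the path has a minimum of its own at that end. The saddle point has a barrier that comes to 46.7 kcal/mol above the minimum at the reactant end of the path, in electronic energy at ωB97M-V/def2-TZVP//B3LYP-D3(BJ)/def2-SVP in the gas phase.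

Next we leave the structures alone and vary the method. In the calculation, with the saddle point and the minima on both sides kept as optimised at B3LYP-D3(BJ)/def2-SVP, the barrier in electronic energy above the reactant at its lowest located minimum in the gas phase comes to 38.0 kcal/mol at B3LYP-D3(BJ)/def2-SVP, 38.5 kcal/mol at B3LYP-D3(BJ)/6-31G(d), 48.8 kcal/mol at M06-2X/def2-TZVP, 41.2 kcal/mol at PBE0-D3(BJ)/def2-SVP and 46.7 kcal/mol at ωB97M-V/def2-TZVP.

We can take the methods one at a time against the one that made the geometries. Going from B3LYP-D3(BJ)/def2-SVP to B3LYP-D3(BJ)/6-31G(d)//B3LYP-D3(BJ)/def2-SVP, in electronic energy in the gas phase, moves the barrier, counted from the reactant at its lowest located minimum, by 0.5 kcal/mol: the two values count as about the same. Next, going from B3LYP-D3(BJ)/def2-SVP to PBE0-D3(BJ)/def2-SVP//B3LYP-D3(BJ)/def2-SVP, in electronic energy in the gas phase, raises the barrier, counted from the reactant at its lowest located minimum, by 3.2 kcal/mol. And going from B3LYP-D3(BJ)/def2-SVP to M06-2X/def2-TZVP//B3LYP-D3(BJ)/def2-SVP, in electronic energy in the gas phase, raises the barrier, counted from the reactant at its lowest located minimum, by 10.8 kcal/mol.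

Where does the step lead us? The path ends with a reaction energy that comes to 13.8 kcal/mol between the minima at the two ends of the path, in electronic energy at ωB97M-V/def2-TZVP//B3LYP-D3(BJ)/def2-SVP in the gas phase. We also have a reaction energy that comes to 11.7 kcal/mol between the minima at the two ends of the path, in electronic energy at B3LYP-D3(BJ)/def2-SVP in the gas phase. Next comes a reaction energy that comes to 18.6 kcal/mol between the separate, relaxed molecules of the two sides, in electronic energy at ωB97M-V/def2-TZVP//B3LYP-D3(BJ)/def2-SVP in the gas phase.

The blind forecast of 8.0 kcal/mol for the reaction energy in electronic energy between the separate, relaxed molecules of the two sides at ωB97M-V/def2-TZVP//B3LYP-D3(BJ)/def2-SVP in the gas phase lies 10.6 kcal/mol under the calculated value.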